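In `CC(=O)c1cc[n:8]cc1.C[C:1](=[O:3])[O:4][OH:2]>>CC(=O)c1cc[n+:8]([O-:2])cc1.C[C:1]([OH:3])=[O:4]`, the ring nitrogen N8 carries no substituent of its own, and an acetyl group stands on the ring carbon across from it. In the peracid, O2 holds H2 and is bonded to O4, and O4 sits on the carbonyl carbon C1, which also bears O3.

The step drawn here, read from left to right, is an oxidation of a pyridine at nitrogen to its N-oxide by a peracid.

As drawn, N8-O2 and H2-O3 form, while O2-H2 and O2-O4 break. In the acid fragment, O4-C1 rises to a double bond and C1-O3 drops to a single bond.

The forecaster reasoned that the weak O2-O4 bond would give way to a strong N8-O2 bond and a strong H2-O3 bond, which should keep the barrier in check. The forecaster thought the acetyl group would reduce the nucleophilicity of N8 and raise the barrier somewhat. The forecaster expected a clearly downhill reaction from the same exchange of bonds, and it thought the acetyl group would temper that release.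

How high is the saddle point, then? Unless the sentence names something else, read every energy as electronic energy at ωB97M-V/def2-TZVP on geometries from B3LYP-D3(BJ)/def2-SVP in the gas phase and every barrier as measured from the separated molecules. In bare electronic energy, the calculation gives a 23.9 kcal/mol barrier at ωB97M-V/def2-TZVP//B3LYP-D3(BJ)/def2-SVP in the gas phase, in electronic energy, above the separated molecules. As to the height of the saddle point, the blind forecast of 16.0 kcal/mol for the barrier in electronic energy above the separated molecules at ωB97M-V/def2-TZVP//B3LYP-D3(BJ)/def2-SVP in the gas phase was 7.9 kcal/mol too low.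

That one saddle point carries other numbers as well. Zero-point energy is the next term, and with it the calculation arrives at a 23.6 kcal/mol barrier at ωB97M-V/def2-TZVP//B3LYP-D3(BJ)/def2-SVP in the gas phase, in electronic energy with zero-point energy, above the separated molecules. Enthalpy brings a 23.8 kcal/mol barrier at ωB97M-V/def2-TZVP//B3LYP-D3(BJ)/def2-SVP in the gas phase, in enthalpy, above the separated molecules.

The free energy of activation is the difference in free energy between the saddle point and the starting molecules, the quantity that fixes a rate constant.

Free energy in its harmonic form comes to a 34.2 kcal/mol barrier at ωB97M-V/def2-TZVP//B3LYP-D3(BJ)/def2-SVP in the gas phase, in free energy (harmonic, 1 atm), above the separated molecules. Treating the low modes after Grimme yields a 36.0 kcal/mol barrier at ωB97M-V/def2-TZVP//B3LYP-D3(BJ)/def2-SVP in the gas phase, in free energy (low modes after Grimme, 1 atm), above the separated molecules. The molar standard state then gives a 32.3 kcal/mol barrier at ωB97M-V/def2-TZVP//B3LYP-D3(BJ)/def2-SVP in the gas phase, in free energy (harmonic, 1 M), above the separated molecules for the harmonic treatment. With the low modes after Grimme in that standard state, the value is a 34.1 kcal/mol barrier at ωB97M-V/def2-TZVP//B3LYP-D3(BJ)/def2-SVP in the gas phase, in free energy (low modes after Grimme, 1 M), above the separated molecules.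

The level of theory is the other thing that can be varied here. Across the levels examined, with the saddle point and the minima on both sides kept as optimised at B3LYP-D3(BJ)/def2-SVP, the barrier in electronic energy above the separated molecules in the gas phase comes to 13.6 kcal/mol at B3LYP-D3(BJ)/def2-SVP, 16.3 kcal/mol at B3LYP/6-31G(d), 17.0 kcal/mol at PBE0-D3(BJ)/def2-SVP, 23.6 kcal/mol at ωB97X-D/def2-TZVP and 23.9 kcal/mol at ωB97M-V/def2-TZVP. Measured against the level of the geometries, from B3LYP-D3(BJ)/def2-SVP to B3LYP/6-31G(d)//B3LYP-D3(BJ)/def2-SVP the barrier, counted from the separated molecules, rises by 2.7 kcal/mol; both barriers are in electronic energy in the gas phase. From B3LYP-D3(BJ)/def2-SVP to PBE0-D3(BJ)/def2-SVP//B3LYP-D3(BJ)/def2-SVP the barrier, counted from the separated molecules, rises by 3.4 kcal/mol; both barriers are in electronic energy in the gas phase. From B3LYP-D3(BJ)/def2-SVP to ωB97X-D/def2-TZVP//B3LYP-D3(BJ)/def2-SVP the barrier, counted from the separated molecules, rises by 10.0 kcal/mol; both barriers are in electronic energy in the gas phase.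

The step leads on to the N-oxide and the acid. The path closes with a -27.8 kcal/mol reaction energy at ωB97M-V/def2-TZVP//B3LYP-D3(BJ)/def2-SVP in the gas phase, in electronic energy, between the minima at the two ends of the path. The minima also carry a -30.8 kcal/mol reaction energy at B3LYP-D3(BJ)/def2-SVP in the gas phase, in electronic energy, between the minima at the two ends of the path. The separate molecules show a -23.3 kcal/mol reaction energy at ωB97M-V/def2-TZVP//B3LYP-D3(BJ)/def2-SVP in the gas phase, in electronic energy, between the separate, relaxed molecules of the two sides. The blind forecast of -32.0 kcal/mol for the reaction energy in electronic energy between the separate, relaxed molecules of the two sides at ωB97M-V/def2-TZVP//B3LYP-D3(BJ)/def2-SVP in the gas phase was 8.7 kcal/mol too low.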